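What can be read off the drawing before any number is asked for? The reactant `C[c:4]1o[c:9](N)[cH:8][cH:2]1` is a five-membered ring of one oxygen and four carbons. C4 carries a methyl group and C9 carries an amino group, and both carbons are joined to the ring oxygen. C8 and C2 each carry one hydrogen and lie next to each other on the side of the ring away from the oxygen. In the product `C[C@@:4]12O[C@:9]1(N)[CH:8]=[CH:2]2` the oxygen still bridges C4 and C9. The new bond C9-C4 forms, so C4, C9 and the oxygen make a ring of three atoms, and C4, C9, C8 and C2 make a ring of four. C9-C8 drops to a single bond, C8-C2 rises to a double bond, and C4-C2 drops to a single bond.

What would one expect from that alone? The forecaster reasoned that the closure across the four carbons is a single electronic event, so the path should need no intermediate. It reasoned that the product would lie high above the reactant, since the delocalisation of the ring would be given up and two small fused rings would be built. The forecaster inferred that the transition state should therefore stand close to the product, with the new bond largely made. The forecaster thought the way back should need only a small push, so the barrier should sit somewhat above the reaction energy. The amino group was thought to add slightly to the cost.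

Before following the path, two conventions have to be known. On the energies: unless something else is named, an energy here is an electronic energy at B3LYP-D3(BJ)/def2-SVP in the gas phase, and a barrier is counted from the minimum at the reactant end of the path. On the bonds: the charges are IAO charges and the bond orders are of Wiberg's kind, in the IAO basis.

Where do C4 and C9 stand at the start of the stretch, and what has been paid there? The calculation gives this much: 6% into the stretch of the path in which the bonds change, the electronic energy at B3LYP-D3(BJ)/def2-SVP in the gas phase stands at 88.2 kcal/mol above the minimum at the reactant end of the path; C9-C4 is 1.97 Å long (bond order 0.16).

How many stages does the path have? On that question, the blind forecast that the path would run in one stage holds: the path has a single stage.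

How high is the top? The calculation puts it at a barrier of 91.2 kcal/mol in electronic energy above the minimum at the reactant end of the path at B3LYP-D3(BJ)/def2-SVP in the gas phase. Does a second method on the same geometry tell otherwise? It gives a barrier of 89.5 kcal/mol in electronic energy above the minimum at the reactant end of the path at ωB97M-V/def2-TZVP//B3LYP-D3(BJ)/def2-SVP in the gas phase. On the height, the blind forecast of 72.0 kcal/mol for the barrier in electronic energy above the minimum at the reactant end of the path at B3LYP-D3(BJ)/def2-SVP in the gas phase came out 19.2 kcal/mol too low.

Where along the stretch does that top lie? By the calculation, the transition state comes at 35% of the stretch of the path in which the bonds change. The new bond is the thing to check against it: C9-C4 reaches half of its change at 45% of that stretch. On the position, the blind forecast that the transition state would be late does not hold: judged by how far the bond changes have come, the transition state is early.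

What remains is to look at C4 and C9 beyond the top, toward the product end, where the calculation shows that 76% into the stretch of the path in which the bonds change, the electronic energy at B3LYP-D3(BJ)/def2-SVP in the gas phase stands at 83.1 kcal/mol above the minimum at the reactant end of the path; C9-C4 is 1.60 Å long (bond order 0.75).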